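The forecaster saw the labelled reaction `C=C/[CH:7]=[C:5](C(F)(F)F)\[CH:8]=[CH:2]/[CH3:3]>>C=C[CH2:7]/[C:5](C(F)(F)F)=[CH:8]\[CH:2]=[CH2:3]`, the list of bonds that change, the level and the medium, and it saw no number from the calculation. In the reactant C3 is a methyl carbon on C2, C2 is doubly bonded to C8, C8 is joined to C5, and C5 is doubly bonded to C7. C5 carries the trifluoromethyl group and C7 carries a vinyl group. H3 moves from C3 to C7: H3-C3 breaks and H3-C7 forms. C3-C2 rises to a double bond, C8-C5 rises to a double bond, C2-C8 drops to a single bond and C5-C7 drops to a single bond.

The forecaster pictured a single pericyclic hydrogen shift across the diene unit, with H3 shared between C3 and C7 in a cyclic transition state. The forecaster judged that a strong carbon-hydrogen bond would have to be partly broken at the top of the climb. The forecaster reasoned that the reactant would be a conjugated triene and the product only a diene, with the vinyl group cut off at a saturated C7. The forecaster argued that this loss of conjugation should make the step endothermic. The forecaster inferred that the transition state should be shifted toward the product and should be late, with H3-C7 shorter than H3-C3. For the barrier, the forecaster assumed a parent diene shift as its reference and added a penalty for the lost conjugation. The trifluoromethyl group on C5 was thought to have a small lowering influence on the barrier, since it would take no part in bond making or breaking. From these steps a definite barrier and a definite length for each of the two bonds to H3 were expected.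

Now the calculation. Unless something else is named, an energy here is an electronic energy at ωB97M-V/def2-TZVP on geometries from B3LYP-D3(BJ)/def2-SVP in the gas phase, and a barrier is counted from the reactant at its lowest located minimum. For the step as a whole, the calculation has a reaction energy in electronic energy between the separate, relaxed molecules of the two sides at ωB97M-V/def2-TZVP//B3LYP-D3(BJ)/def2-SVP in the gas phase that comes to 4.0 kcal/mol. The climb comes out as a barrier in electronic energy above the reactant at its lowest located minimum at ωB97M-V/def2-TZVP//B3LYP-D3(BJ)/def2-SVP in the gas phase that comes to 42.3 kcal/mol. The blind forecast of 37.0 kcal/mol for the barrier in electronic energy above the reactant at its lowest located minimum at ωB97M-V/def2-TZVP//B3LYP-D3(BJ)/def2-SVP in the gas phase lies 5.3 kcal/mol under the calculated value.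

Geometry is the next question. The path starts with H3-C3 measuring 1.10 Å at the reactant end of the path. Next comes H3-C3 measuring 1.41 Å at the transition state. The forecast of 1.44 Å for H3-C3 is 0.03 Å longer than the calculated value and counts as a hit. On the other side of the migrating hydrogen stands H3-C7 measuring 1.47 Å. The forecast of 1.38 Å for H3-C7 is 0.09 Å shorter than the calculated value and counts as a hit. The path ends with H3-C7 measuring 1.10 Å at the product end of the path. Side by side, H3-C3 at the transition state, 1.41 Å, is shorter than H3-C7, 1.47 Å. The blind forecast that H3-C7 would be the shorter of the two does not hold.

The bond orders are of Wiberg's kind, in the IAO basis and the charges are IAO charges, at B3LYP-D3(BJ)/def2-SVP. The migrating hydrogen shows 0.14 e on H3 at the reactant end of the path and 0.14 e on H3 at the transition state. The carbon it leaves shows -0.39 e on C3 at the reactant end of the path and -0.33 e on C3 at the transition state. The carbon it reaches shows -0.13 e on C7 at the reactant end of the path and -0.20 e on C7 at the transition state. The two bonds to H3 carry a bond order of 0.43 for H3-C7 and a bond order of 0.47 for H3-C3. In the carbon chain, two of the bonds stand at a bond order of 1.42 for C3-C2 and a bond order of 1.49 for C8-C5. The other two carbon-carbon bonds stand at a bond order of 1.39 for C2-C8 and a bond order of 1.26 for C5-C7. The path runs in one stage, and along the path H3-C3 and H3-C7 change together. H3-C7 has made 46% of its change in bond order at the transition state, and H3-C3 has made 51% of its change in bond order. The two forming and breaking bonds have made 49% of their change in bond order on average, beside a synchronicity of 0.95 at the transition state. The blind forecast that the transition state would be late does not hold: the transition state is central.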